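Bonds to make and break, as drawn in `[CH:2]#[N+:8][O-:3].FC(F)(F)[CH:6]=[O:9]>>FC(F)(F)[C@@H:6]1[O:3][N:8]=[CH:2][O:9]1`: C2-O9 and O3-C6 are the two that form, and no drawn bond breaks outright. The step drawn here, read from left to right, is a 1,3-dipolar cycloaddition of a nitrile oxide to a carbonyl group.

Left-hand molecule: `[CH:2]#[N+:8][O-:3]` is a nitrile oxide, a chain of three heavy atoms, C2, N8 and O3. C2 carries one hydrogen and is joined to N8 by a triple bond. N8 carries the formal plus charge and O3 the formal minus charge, and N8-O3 is drawn as a single bond. The two ends of this chain, C2 and O3, are the atoms that take on new partners. N8 stands in the middle and gets no new bond.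

Other molecule: `FC(F)(F)[CH:6]=[O:9]` is trifluoroacetaldehyde. Its carbonyl group is C6 joined to O9 by a double bond. C6 also carries one hydrogen and a trifluoromethyl group, three fluorines on one carbon, and the bonds of that group stay as drawn. O9 has no other substituent.

Pairing of the ends: C2 bonds to the carbonyl oxygen O9, and O3 bonds to the carbonyl carbon C6, so each new bond joins a carbon to an oxygen. C2-N8 drops to a double bond, from the triple bond on the left. O9-C6 drops to a single bond. N8-O3 is drawn single on both sides of the arrow. Every atom of both molecules ends up in the product, and nothing leaves.

What is new in `FC(F)(F)[C@@H:6]1[O:3][N:8]=[CH:2][O:9]1` is a five-membered ring of C6, O3, N8, C2 and O9, neutral as drawn, with the formal charges gone from N8 and O3. C6 is now a stereocentre, bearing its hydrogen, the trifluoromethyl group and two ring oxygens.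

Counted from the separated molecules; in this class two molecules meet at the saddle point; all at B3LYP-D3(BJ)/def2-SVP, geometries and harmonic frequencies too, as ideal gases at 298.15 K and 1 atm each. Added here are the changes in zero-point energy and thermal enthalpy and the entropy term, which is minus the temperature times the change in entropy. This reaction's barrier: 8.6 kcal/mol in electronic energy, 21.8 kcal/mol in free energy; the correction is +13.2 kcal/mol. By itself the entropy term is +12.7 kcal/mol: two molecules that moved freely are one unit at the saddle point, and that motion is now vibration. 47 reactions of the class are counted: their median correction is +13.7 kcal/mol, and four of five run from +12.7 kcal/mol to +14.8 kcal/mol; here it lies inside that range. What to try on a further reaction of the class: add 13.7 kcal/mol, allow a margin of 1.1 kcal/mol; at least four cases in five stayed inside that. For this reaction the sum is 22.3 kcal/mol, the computed barrier 21.8 kcal/mol: a gap of 0.5 kcal/mol, inside the margin.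

How often such an estimate holds was counted on some computed cases of the class; for further cases it may hold less often.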